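In `C/[CH:1]=[CH:2]/[CH:7]=[CH:9]/CO.N#C[C:5]#[CH:4]>>C[C@@H:1]1[CH:2]=[CH:7][C@H:9](CO)[C:5](C#N)=[CH:4]1`, what becomes of the bonds between the labelled atoms, and what does each reacting atom carry? As drawn, from left to right, this step is a Diels-Alder reaction with an alkyne as the dienophile.

Two bonds have to be made, C1-C4 and C9-C5, and no bond breaks outright. The left side holds two molecules. One is an open-chain diene alcohol, a chain of six carbons whose four inner carbons are C1, C2, C7 and C9. Its double bonds are C1-C2 and C7-C9, linked by the single bond C2-C7, with a methyl group on C1 and a hydroxymethyl group on C9. The other molecule is a terminal alkyne with the triple bond C4-C5, a hydrogen on C4 and a cyano group on C5. The right side holds one molecule, a cyclohexadiene with a ring of six carbons. The new bonds join the methyl-bearing C1 to the hydrogen-bearing C4, and the hydroxymethyl-bearing C9 to the cyano-bearing C5. C1-C2 drops to a single bond, and C7-C9 drops to a single bond. C2-C7 rises to a double bond. C4-C5 drops to a double bond. C1 and C9 are stereocentres in the product, each with its configuration drawn.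

Both levels are run on one set of geometries, from B3LYP-D3(BJ)/def2-SVP; by reaction energy is meant the difference between the separate, relaxed molecules of the two sides; all energies are electronic energies in the gas phase. At B3LYP/def2-SVP this step's reaction energy is -56.2 kcal/mol; at B3LYP-D3(BJ)/def2-SVP it is -66.0 kcal/mol; that is a shift of -9.8 kcal/mol. For this class (121 counted steps), the median shift is -8.6 kcal/mol and eight of ten fall between -10.8 kcal/mol and -6.9 kcal/mol; this step is among those counted and lies inside that span. On a further step of the class, the reaction energy at B3LYP-D3(BJ)/def2-SVP is estimated as the one at B3LYP/def2-SVP less 8.6 kcal/mol, with a margin of 2.2 kcal/mol, that span's farthest reach from its median; it is the shift's spread that the margin measures: how near either level comes to the true value is another matter. For this step the rule yields -56.2 kcal/mol less 8.6 kcal/mol, that is -64.8 kcal/mol, against -66.0 kcal/mol at B3LYP-D3(BJ)/def2-SVP; the difference, 1.2 kcal/mol, is inside the margin.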